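We begin at the reactant end of the path, and here is the whole step as drawn: `CC(=O)Oc1cn[c:9]([N:5]=[N+:1]=[N-:2])[n:4]c1>>CC(=O)Oc1cn[c:9]2[n:5][n:1][n:2][n:4]2c1`. At this end, every bond is as drawn.

Take the left side and read it with me. You see a six-membered ring holding four carbons and two nitrogens. The ester group stands on the ring carbon opposite C9, and none of its bonds changes in this step. C9 itself lies between the two ring nitrogens, and one of those is N4. On C9 sits the azide chain: N5 is bonded to C9, N1 comes next, and N2 is the end of the chain. N1 carries a formal plus charge, N2 a formal minus charge.

Now the right side. The six-membered ring is still there, and a second ring, five-membered, shares an edge with it. C9, N5, N1, N2 and N4 make up that new ring, so the end of the chain has closed onto the ring nitrogen.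

What has to happen to get from left to right? Count the bonds. On the left, N4 and N2 have no bond between them; on the right they do. So N4-N2 forms, and it is the only new bond. Nothing breaks outright. A word on the measure we will use: the bond orders are of Wiberg's kind, in the IAO basis. Two other bonds, C9-N5 and N1-N2, stay in place from end to end, and their computed bond orders shift, the one up, the other down.

As drawn, from left to right, this step is an azide-tetrazole ring closure.

So what do you want to know? Where along the path does the transition state lie? How high is it? Does the path run in one stage or in two? And where does the new bond reach its midpoint?

Let us walk the path. From here on, barriers are counted from the minimum at the reactant end of the path; unless something else is named they are given in electronic energy, in the gas phase, at B3LYP-D3(BJ)/def2-SVP. Keep your eye on the gap between N4 and N2, the two atoms that have to meet.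

25% into the stretch of the path in which the bonds change, the electronic energy at B3LYP-D3(BJ)/def2-SVP in the gas phase stands at 22.6 kcal/mol above the minimum at the reactant end of the path; N4-N2 is 2.17 Å long (bond order 0.24).

Keep going to the top of the climb. Where is it? The transition state comes at 49% of the stretch of the path in which the bonds change. How high is that top? The climb comes out as a 24.8 kcal/mol barrier in electronic energy above the minimum at the reactant end of the path at B3LYP-D3(BJ)/def2-SVP in the gas phase, beside a 23.9 kcal/mol barrier in electronic energy above the minimum at the reactant end of the path at ωB97M-V/def2-TZVP//B3LYP-D3(BJ)/def2-SVP in the gas phase. And what kind of transition state is this? Judged by how far the bond changes have come, the transition state is early. Is there a resting place anywhere along the way? The path runs in one stage.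

Now return to the bond you have been watching. Where does N4-N2 reach its midpoint? N4-N2 is half changed at 59% of the stretch of the path in which the bonds change.

What does the same gap look like past the top? Go on to the closing part of the stretch and look at those two atoms again.

96% into the stretch of the path in which the bonds change, the electronic energy at B3LYP-D3(BJ)/def2-SVP in the gas phase stands at 11.1 kcal/mol above the minimum at the reactant end of the path; N4-N2 is 1.44 Å long (bond order 1.10).

The point at 96% of that stretch is not the path's end: its energy stands 5.3 kcal/mol above the minimum at the product end of the path. The step carries a 5.8 kcal/mol reaction energy in electronic energy between the minima at the two ends of the path at B3LYP-D3(BJ)/def2-SVP in the gas phase.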